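The step to read is `CO[C:4](=[CH2:8])/[CH:9]=[CH:3]/COC/[CH:1]=[CH:2]/C(F)(F)F>>CO[C:4]1=[CH:9][C@@H:3]2COC[C@@H:1]2[C@@H:2](C(F)(F)F)[CH2:8]1`. C4 carries the methoxy group and is joined to the methylene end, C8. C4 is also bonded to C9, and C9 is double-bonded to C3. From C3 a short chain of carbon, oxygen and carbon runs to C1, which is double-bonded to C2. C2 carries the trifluoromethyl group. The new bonds are C8-C2 and C3-C1. C4-C9 rises to a double bond, while C8-C4, C9-C3 and C2-C1 each drop to a single bond. The product as drawn holds a five-membered ring with the oxygen in it, fused to a six-membered ring. The step drawn here, read from left to right, is an intramolecular Diels-Alder reaction.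

From these structures the forecaster reasoned that the methoxy group would push electron density toward C8. It reasoned, probably mistakenly, that the trifluoromethyl group would make C2 the more electrophilic carbon; such a group normally makes the far carbon, here C1, the more electrophilic one. The forecaster expected the short chain to force some twisting away from a parallel approach, and that twisting should raise the barrier. It judged that the tie within one molecule and the push-pull pairing should help. For the reaction energy, the forecaster reasoned that turning two pi bonds into two sigma bonds would be strongly exothermic. It expected a slight offset from fusing the five-membered ring onto the new six-membered ring and from lost conjugation.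

So how high is the climb? What follows is electronic energy at ωB97M-V/def2-TZVP on geometries from B3LYP-D3(BJ)/def2-SVP in the gas phase wherever nothing else is named, with each barrier counted from the reactant at its lowest located minimum. The calculation arrives at a barrier of 28.4 kcal/mol in electronic energy above the reactant at its lowest located minimum at ωB97M-V/def2-TZVP//B3LYP-D3(BJ)/def2-SVP in the gas phase. The blind forecast of 22.0 kcal/mol for the barrier in electronic energy above the reactant at its lowest located minimum at ωB97M-V/def2-TZVP//B3LYP-D3(BJ)/def2-SVP in the gas phase lies 6.4 kcal/mol under the calculated value.

A chemist planning a reaction will ask what that figure becomes once the molecule's vibrations enter. Next comes a barrier of 29.0 kcal/mol in electronic energy with zero-point energy above the reactant at its lowest located minimum at ωB97M-V/def2-TZVP//B3LYP-D3(BJ)/def2-SVP in the gas phase. The following entry is a barrier of 27.8 kcal/mol in enthalpy above the reactant at its lowest located minimum at ωB97M-V/def2-TZVP//B3LYP-D3(BJ)/def2-SVP in the gas phase. The free energy of activation is the gap in free energy between the saddle point and the starting molecule, the quantity tied to how fast a step goes at a given temperature. Here the saddle point stands at a barrier of 32.5 kcal/mol in free energy (harmonic, 1 atm) above the reactant at its lowest located minimum at ωB97M-V/def2-TZVP//B3LYP-D3(BJ)/def2-SVP in the gas phase. A second handling of the low modes gives a barrier of 31.1 kcal/mol in free energy (low modes after Grimme, 1 atm) above the reactant at its lowest located minimum at ωB97M-V/def2-TZVP//B3LYP-D3(BJ)/def2-SVP in the gas phase. The standard state is the last thing to vary, with a barrier of 32.5 kcal/mol in free energy (harmonic, 1 M) above the reactant at its lowest located minimum at ωB97M-V/def2-TZVP//B3LYP-D3(BJ)/def2-SVP in the gas phase. Its partner entry is a barrier of 31.1 kcal/mol in free energy (low modes after Grimme, 1 M) above the reactant at its lowest located minimum at ωB97M-V/def2-TZVP//B3LYP-D3(BJ)/def2-SVP in the gas phase.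

Now the same structures, treated by other methods. On the geometries optimised at B3LYP-D3(BJ)/def2-SVP, the saddle point's and those of the minima on both sides, the barrier in electronic energy above the reactant at its lowest located minimum in the gas phase comes to 23.0 kcal/mol at B3LYP-D3(BJ)/def2-SVP, 21.6 kcal/mol at B3LYP-D3(BJ)/6-31G(d), 28.5 kcal/mol at M06-2X/def2-TZVP and 28.4 kcal/mol at ωB97M-V/def2-TZVP. Measured against the geometry's own method, going from B3LYP-D3(BJ)/def2-SVP to B3LYP-D3(BJ)/6-31G(d)//B3LYP-D3(BJ)/def2-SVP, in electronic energy in the gas phase, lowers the barrier, counted from the reactant at its lowest located minimum, by 1.4 kcal/mol. On the same footing, going from B3LYP-D3(BJ)/def2-SVP to M06-2X/def2-TZVP//B3LYP-D3(BJ)/def2-SVP, in electronic energy in the gas phase, raises the barrier, counted from the reactant at its lowest located minimum, by 5.5 kcal/mol.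

The path ends at the product, `COC1=C[C@@H]2COC[C@@H]2[C@@H](C(F)(F)F)C1`. The geometry's own method gives a -37.4 kcal/mol reaction energy in electronic energy between the minima at the two ends of the path at B3LYP-D3(BJ)/def2-SVP in the gas phase. The calculation finds a -40.2 kcal/mol reaction energy in electronic energy between the minima at the two ends of the path at ωB97M-V/def2-TZVP//B3LYP-D3(BJ)/def2-SVP in the gas phase. The last entry is a -40.6 kcal/mol reaction energy in electronic energy between the separate, relaxed molecules of the two sides at ωB97M-V/def2-TZVP//B3LYP-D3(BJ)/def2-SVP in the gas phase. The blind forecast of -38.0 kcal/mol for the reaction energy in electronic energy between the separate, relaxed molecules of the two sides at ωB97M-V/def2-TZVP//B3LYP-D3(BJ)/def2-SVP in the gas phase lies 2.6 kcal/mol over the calculated value.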